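`COC[C:2]1=[CH:5][CH2:4][S:8](=O)(=O)[CH2:9][CH:6]=[CH:3]1`

I start with the groups. S8 sits in the ring and carries two oxygens. Its two neighbours are methylene carbons, C4 and C9. C4 is joined to C5, and C5 is double-bonded to C2. C2 carries the methoxymethyl group. C9 is joined to C6, and C6 is double-bonded to C3. C3 is bonded to C2. The ring has seven atoms.

The step as drawn: `COC[C:2]1=[CH:5][CH2:4][S:8](=O)(=O)[CH2:9][CH:6]=[CH:3]1>>COC/[C:2]([CH:5]=[CH2:4])=[CH:3]/[CH:6]=[CH2:9].O=[S:8]=O`.

The step drawn here, read from left to right, is a cheletropic loss of sulfur dioxide from a 2,7-dihydrothiepine 1,1-dioxide to a hexa-1,3,5-triene whose middle double bond is cis along the chain.

C4-S8 and C9-S8 break. C4-C5, C2-C3 and C6-C9 rise to double bonds. C5-C2 and C3-C6 drop to single bonds. S8 leaves with both oxygens.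

Now I set down what a forecaster expected from these structures alone. The forecaster reasoned that both bonds to S8 would break in one event through one transition state. It argued that an intermediate with only one such bond cleaved could not lie under that saddle. The forecaster expected C4-S8 to lengthen first and C9-S8 to come second. It reasoned that allylic character at C4 would spread onto C2 and find extra stabilisation from the methoxymethyl group there. The forecaster judged the step about thermoneutral to mildly downhill in electronic energy, so it expected a transition state near the middle of the path. It guessed a moderate barrier, since sulfones of this ring type should lose sulfur dioxide under gentle heating.

Now I turn to the calculation. From here on, energies are given in electronic energy at B3LYP-D3(BJ)/def2-SVP in the gas phase, unless something else is named, and a barrier is counted from the minimum at the reactant end of the path. Also, charges are IAO charges and bond orders are Wiberg bond orders in the IAO basis.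

What shape does the path take? The blind forecast that the path would run in one stage holds: the path runs in one stage.

I start with S8 and its two carbons, C4 and C9. At 26% of the stretch of the path in which the bonds change the electronic energy at B3LYP-D3(BJ)/def2-SVP in the gas phase is 15.6 kcal/mol above the minimum at the reactant end of the path, with C4-S8 at 2.23 Å (bond order 0.46), C9-S8 at 1.99 Å (0.60).

Where does the transition state lie? The transition state comes at 50% of the stretch of the path in which the bonds change. Turning to the two breaking bonds at that point, the blind forecast that the transition state would be central does not hold: the two breaking bonds have made 65% of their change in bond order at the transition state, on average: by that measure (under 40% early, over 60% late) it is late; where it lies on the way, in per cent of the stretch, is another measure.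

How high is the climb? The calculation gives a barrier in electronic energy above the minimum at the reactant end of the path at ωB97M-V/def2-TZVP//B3LYP-D3(BJ)/def2-SVP in the gas phase that comes to 38.2 kcal/mol. Beside it stands a barrier in electronic energy above the minimum at the reactant end of the path at B3LYP-D3(BJ)/def2-SVP in the gas phase that comes to 21.1 kcal/mol. The blind forecast of 28.0 kcal/mol for the barrier in electronic energy above the minimum at the reactant end of the path at B3LYP-D3(BJ)/def2-SVP in the gas phase lies 6.9 kcal/mol over the calculated value.

Do the two breaking bonds change together or one after the other? C4-S8 reaches half of its change at 35% of the stretch of the path in which the bonds change, and C9-S8 reaches half of its change at 46% of that stretch. The blind forecast that C4-S8 would change before C9-S8 along the path has the numbers leaning in its favour: they put C4-S8 ahead, though not by enough on every measure for a firm call.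

I go on to C4 and C9 once more. At 100% of the stretch of the path in which the bonds change the electronic energy at B3LYP-D3(BJ)/def2-SVP in the gas phase is 16.7 kcal/mol above the minimum at the reactant end of the path, with C4-S8 at 2.95 Å (bond order 0.03), C9-S8 at 2.72 Å (0.09).

At 100% of that stretch the path is not yet at its end: the energy there lies 3.4 kcal/mol above the minimum at the product end of the path. The step has a reaction energy of 13.3 kcal/mol in electronic energy between the minima at the two ends of the path at B3LYP-D3(BJ)/def2-SVP in the gas phase. The blind forecast that the step would be about thermoneutral to mildly downhill does not hold at this level: the step is uphill. This step's reaction energy is better taken from ωB97M-V/def2-TZVP, which on the same geometries gives +24.0 kcal/mol.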